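Two bonds have to be made in `N#CC[C:4](CC#N)=[S+:2][O-:7].C[C:3]#[C:6]CC#N>>C[C:3]1=[C:6](CC#N)[C:4](CC#N)(CC#N)[S:2][O:7]1`: C4-C6 and O7-C3. No bond breaks outright as drawn. C4-S2 drops to a single bond, and C6-C3 goes from a triple bond to a double bond. The step drawn here, read from left to right, is a 1,3-dipolar cycloaddition of a sulfine (a thiocarbonyl oxide) to an alkyne. Partner A is `N#CC[C:4](CC#N)=[S+:2][O-:7]`, which bears S2, C4 and O7, and partner B is `C[C:3]#[C:6]CC#N`, which bears C3 and C6.

Now I check what sits on the reacting atoms. C4 carries two cyanomethyl groups. C6 carries one cyanomethyl group, and C3 carries a methyl group. S2 has the formal plus charge and O7 the formal minus charge. I trace the new connections around the drawn product: C3, C6, C4, S2, O7, and back to C3. That is a ring of five atoms.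

I have my questions. How long are the two new bonds at the saddle point? How far has each one come? What has happened to the old bonds there? Which partner gives electrons? What does it cost to bend each partner into shape? How high is the step, and where does it end?

I start with the geometry. The optimised saddle point has C4-C6 at 2.27 Å and O7-C3 at 2.17 Å at the transition state. I set that beside the product, which has a C4-C6 distance of 1.52 Å at the product end of the path and an O7-C3 distance of 1.36 Å.

Distances alone leave the progress open, so I turn to bond orders. By bond order is meant the Wiberg bond order in the IAO basis, by charge the IAO charge, at B3LYP-D3(BJ)/def2-SVP. The bond order of C4-C6 at the transition state, 0.34, is larger than that of O7-C3, 0.28. C4-C6 has covered 34% of the way to its product bond order at the transition state, and O7-C3 has covered 26% of the way to its product bond order. Now the old bonds: the saddle point has a bond order of 1.30 for C4-S2, a bond order of 2.39 for C6-C3 and a bond order of 1.16 for S2-O7.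

Where does this place the saddle point on the path? On average the two forming bonds stand at 30% of their change in bond order. This is an early transition state. The path has a single stage.

Next come the electrons. I compare the two possible orbital pairings. The gap from the HOMO of partner A to the LUMO of partner B at B3LYP-D3(BJ)/def2-SVP, 8.1 eV, is larger than the gap from the HOMO of partner B to the LUMO of partner A at B3LYP-D3(BJ)/def2-SVP, 4.4 eV. I check that against the charge flow. Partner B has given up 0.07 e of charge at the transition state, and partner A has taken up 0.07 e of charge at the transition state.

That leaves the energies. The setting, unless another is named: electronic energy, ωB97M-V/def2-TZVP//B3LYP-D3(BJ)/def2-SVP, the gas phase, with a barrier measured from the complex of the two partners. For the height of the step, the calculation gives a barrier of 32.1 kcal/mol at ωB97M-V/def2-TZVP//B3LYP-D3(BJ)/def2-SVP in the gas phase, in electronic energy, above the complex of the two partners. Now the cost of bending. The electronic distortion energy of partner A at B3LYP-D3(BJ)/def2-SVP in the gas phase, 16.1 kcal/mol, is larger than that of partner B, 14.4 kcal/mol. Once bent, the two partners meet with an electronic interaction energy of -20.9 kcal/mol between the two distorted partners at the transition state at B3LYP-D3(BJ)/def2-SVP in the gas phase. I finish at the far end of the step, where the calculation has a reaction energy of -43.5 kcal/mol at ωB97M-V/def2-TZVP//B3LYP-D3(BJ)/def2-SVP in the gas phase, in electronic energy, between the minima at the two ends of the path.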